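`CC/[N:6]=[C:1](\C)[N:7](C1CC1)[C:9](C)=O>>CC[N:6](/[C:1](C)=[N:7]/C1CC1)[C:9](C)=O`

`CC/[N:6]=[C:1](\C)[N:7](CC#N)[C:9](C)=O>>CC[N:6](/[C:1](C)=[N:7]/CC#N)[C:9](C)=O`

The two reactions shown share their class: either one, taken from left to right as drawn, is a 1,3-shift of an acyl group between the two nitrogens of an amidine.

The cyclopropyl member and the cyanomethyl member share their reacting atoms: the amidine carbon C1, the nitrogens N6 and N7, and the acetyl carbon C9. On the left-hand side of each reaction stands an amidine with the acetyl group on N7, an ethyl group on N6, and a double bond between C1 and N6. On the right-hand side stands its isomer, with the acetyl group on N6 beside the ethyl group and the double bond between C1 and N7. The right-hand side has a C9-N6 bond that the left-hand side lacks, and the C9-N7 bond is gone. N7-C1 rises to a double bond, and C1-N6 drops to a single bond. The one group that is changed is the substituent on N7: cyclopropyl in the cyclopropyl member, cyanomethyl in the cyanomethyl member. On the left-hand side it sits on N7, the atom that loses the acetyl group; on the right-hand side it sits on N7 as the doubly bonded nitrogen. A ring carbon of the cyclopropyl group is bonded directly to N7. In the cyanomethyl group a methylene carbon is bonded to N7 and separates the cyano group from it.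

Two reaction energies within 1.0 kcal/mol of each other are too close to call; otherwise the more negative one is named as the lower; neither kind of energy has structures of its own: structures and harmonic frequencies are those of B3LYP-D3(BJ)/def2-SVP; one definition serves both members: right-hand side less left-hand side, taken between the reactant and the product, each at its lowest located minimum; only the kind of energy changes; level and medium stay B3LYP-D3(BJ)/def2-SVP and the gas phase; the conditions behind a free energy are an ideal gas at 1 atm for each molecule, and 298.15 K. In electronic energy the cyclopropyl member shows a reaction energy of -3.9 kcal/mol, the cyanomethyl member one of -0.6 kcal/mol, so that the cyclopropyl member lies 3.3 kcal/mol lower. In free energy the reaction energy of the cyclopropyl member is -2.6 kcal/mol and that of the cyanomethyl member 0.5 kcal/mol: the cyclopropyl member is lower in reaction energy by 3.1 kcal/mol. Run the cyanomethyl member's reaction forwards and the cyclopropyl member's backwards, on paper: the energy of that exchange is the cyanomethyl member's reaction energy less the cyclopropyl member's. On going from electronic energy to free energy the reaction energy of the cyclopropyl member shifts by +1.3 kcal/mol, the one of the cyanomethyl member by +1.1 kcal/mol; that takes the difference from +3.3 kcal/mol to +3.1 kcal/mol: a change of 0.2 kcal/mol. For this class the count runs over 68 pairs, which draw on 62 reactions: the median shift of a reaction energy is 0.4 kcal/mol in size, the median change of a difference 0.5 kcal/mol; eight in ten differences change by 0.9 kcal/mol or less; a lower member is named in electronic energy in 41 pairs; in free energy that member stays lower in 34, gives way in none, and the call is too close in 7; that count includes this pair. If a further pair from the class is to be judged, take the difference as it stands in electronic energy and use that value in free energy: eight pairs out of ten stay within 0.9 kcal/mol; in 34 of the 41 ranked pairs the lower member stays the same; here the difference is no steadier than a single reaction energy, whose median shift is 0.4 kcal/mol against 0.5 kcal/mol; the accuracy of the harmonic treatment is not what these counts test. Held against that rule, this pair's difference changes by 0.2 kcal/mol, within the rule's 0.9 kcal/mol; the ranking is the same both times: the cyclopropyl member lies lower in electronic energy and in free energy.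

How often such an estimate holds was counted on some computed cases of the class; for further cases it may hold less often.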